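The reaction `CN(C)C(=O)[C:9]1=[CH:10][C@@H:2]2[C:5](C(F)(F)F)=[CH:11][C@H:8]1[C:4](=O)[O:1]2>>O=[C:4]=[O:1].CN(C)C(=O)[c:9]1[cH:8][cH:11][c:5](C(F)(F)F)[cH:2][cH:10]1` requires two bonds to break, C8-C4 and C2-O1, and it makes no bond between atoms that are unconnected in the reactant. As drawn, from left to right, this step is a retro-Diels-Alder loss of carbon dioxide from the bicyclic adduct of a 2-pyrone and an alkyne. The reactant is built on a six-membered carbocycle, running C2, C10, C9, C8, C11, C5 and back to C2. Its opposite atoms C2 and C8 are spanned by a lactone bridge of two atoms: C2 carries the bridge oxygen O1, C8 carries the carbonyl carbon C4, and O1 is joined to C4. C2 and C8 each bear one hydrogen, as do C10 and C11. C5, next to C2, bears the trifluoromethyl group, and C9, next to C8, bears the dimethylamide group. On the product side stand two molecules. One is carbon dioxide, made up of C4, O1 and the former carbonyl oxygen, and in it O1-C4 rises to a double bond. The other is a benzene ring formed by the six carbons of the carbocycle, with the dimethylamide group on C9 and the trifluoromethyl group on C5, para to each other. In this ring, C8-C11, C8-C9, C5-C2 and C2-C10, drawn single in the reactant, gain double-bond character, while C11-C5 and C9-C10, drawn double in the reactant, are ring bonds of the benzene.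
By reaction energy is meant the difference between the separate, relaxed molecules of the two sides; one set of geometries, optimised at B3LYP-D3(BJ)/def2-SVP, serves both levels; the energies are electronic, in the gas phase. At B3LYP/def2-SVP this step's reaction energy is -52.0 kcal/mol; at B3LYP-D3(BJ)/def2-SVP it is -46.4 kcal/mol; that is a shift of +5.6 kcal/mol. For this class (367 counted steps), the median shift is +5.7 kcal/mol and eight of ten fall between +5.4 kcal/mol and +6.4 kcal/mol; this step, one of those counted, lies inside that span. For a further step of this class, add 5.7 kcal/mol to its reaction energy at B3LYP/def2-SVP to estimate the one at B3LYP-D3(BJ)/def2-SVP; 0.7 kcal/mol is the margin, that span's farthest reach from its median; the margin is on the shift between the two levels alone, not on how accurate either level is. On this step: -52.0 kcal/mol plus 5.7 kcal/mol gives -46.3 kcal/mol, against -46.4 kcal/mol at B3LYP-D3(BJ)/def2-SVP; the difference, 0.1 kcal/mol, is inside the margin.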